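`C[C:6](=[C:7]=N)/[C:3](C)=[CH:9]\C`

Both reactions share one skeleton and one event. A chain of four carbon atoms, C7, C6, C3 and C9, closes to a four-membered ring. C7 is the central carbon of a cumulated unit that ends in nitrogen, C6 carries a methyl group, and C9 is an alkene end that also carries a methyl group. In the drawn structures C9-C7 forms, C6-C7 drops to a single bond, C6-C3 rises to a double bond, and C3-C9 drops to a single bond. The nitrogen stays doubly bonded to C7 and ends outside the ring. The reacting atoms form a ring of four atoms at the transition state in each case.

What changes is the group on C3. In the methyl member, `C[C:6](=[C:7]=N)/[C:3](C)=[CH:9]\C>>[H]/N=[C:7]1\[C:6](C)=[C:3](C)[CH:9]1C`, C3 bears a methyl group. In the hydrogen member, `C[C:6](=[C:7]=N)/[CH:3]=[CH:9]\C>>[H]/N=[C:7]1\[C:6](C)=[CH:3][CH:9]1C`, C3 bears a hydrogen atom. C3 takes no part in the new bond, but it is an inner atom of the reacting chain, bonded to C9 on one side and to C6 on the other, and both of its chain bonds change their drawn order.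

Three questions are open. What does the exchange on C3 do to the height of the barrier? Where along the path does each transition state lie, and what charge sits on the two atoms that become bonded? Where does the step end in energy for each member?

On the matter of conventions, what follows is electronic energy at ωB97M-V/def2-TZVP on geometries from B3LYP-D3(BJ)/def2-SVP in the gas phase wherever nothing else is named, with each barrier counted from the minimum at the reactant end of the path. For the barrier, the calculation gives a clear reading: going from the hydrogen member to the methyl member lowers the barrier in electronic energy above the minimum at the reactant end of the path at ωB97M-V/def2-TZVP//B3LYP-D3(BJ)/def2-SVP in the gas phase by 2.5 kcal/mol, from 37.7 kcal/mol to 35.2 kcal/mol.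

The transition states come next, and here bond orders are Wiberg bond orders in the IAO basis and charges are IAO charges, at B3LYP-D3(BJ)/def2-SVP. As for position on the path, the transition state is central in both members. The atoms to ask about are the ends of the forming bond, C7 and C9, the second of which is the direct neighbour of the varied position. According to the calculation, the two members are about the same in the charge on C7 and the charge on C9, all at the transition state.

There remains the end point of the step, the cyclobutene ring with its exocyclic imine, `[H]/N=C1\C(C)=C(C)C1C` and `[H]/N=C1\C(C)=CC1C`. The calculation finds that the reaction energy in electronic energy between the minima at the two ends of the path at ωB97M-V/def2-TZVP//B3LYP-D3(BJ)/def2-SVP in the gas phase for the methyl member, -8.5 kcal/mol, is lower than that for the hydrogen member, -4.8 kcal/mol.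

The barriers can also be taken at the level of the geometries themselves. There the calculation gives a barrier for the hydrogen member of 36.8 kcal/mol in electronic energy above the minimum at the reactant end of the path at B3LYP-D3(BJ)/def2-SVP in the gas phase. Its counterpart is a barrier for the methyl member of 33.4 kcal/mol in electronic energy above the minimum at the reactant end of the path at B3LYP-D3(BJ)/def2-SVP in the gas phase.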